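Look at `N[C:9](O)([OH:4])[CH:5](O)[CH2:1][CH3:3]` with me and follow what somebody thinks who has only the drawing. The forecaster thought at once of C9, the carbon that carries an amino group and two hydroxyl groups. It reasoned that such a carbon should be ready to shed one substituent and become a carbonyl carbon. What is written for this step? The whole change is `N[C:9](O)([OH:4])[CH:5](O)[CH2:1][CH3:3]>>N[C:9](O)=[O:4].O[CH:5]=[CH2:1].[CH4:3]`. O4-H4 breaks, C9-C5 breaks and C1-C3 breaks, while C3-H4 forms. The products are `N[C:9](=[O:4])O`, `[CH2:1]=[CH:5]O` and `[CH4:3]`. Count the reacting atoms round: H4, O4, C9, C5, C1, C3. That is a ring of six atoms at the transition state.

How did the reasoning go on from there? The forecaster pictured the methyl group as the taker of the hydrogen. It reasoned that carbon should be a poor taker of hydrogen beside oxygen, and that the methyl group would have to be expelled from a saturated carbon-carbon bond. The forecaster concluded that the electronic reorganisation would be costly and that the barrier should be very high. On the geometry, the forecaster thought the hydrogen would be roughly midway in its transfer. It expected the new bond to carbon to be substantially formed yet stretched beyond a normal one, since the methyl carbon would accept the hydrogen only as its own carbon-carbon bond loosens. The forecaster argued that the amino and hydroxyl groups on C9 would push electron density toward the departing C5, so that the bond between these two carbons should be on its way to cleavage. With every change partly advanced and none complete, the forecaster judged that the transition state would be central.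

Now to the optimised saddle point, and you can take the bonds one at a time. Where does the hydrogen stand? It starts from an O4-H4 distance of 0.97 Å at the reactant end of the path. In the saddle-point geometry you find an O4-H4 distance of 1.43 Å at the transition state and a C3-H4 distance of 1.23 Å. The forecast of 1.45 Å for C3-H4 was 0.22 Å too long.

What about the two carbon-carbon bonds? The reactant has a C9-C5 distance of 1.55 Å at the reactant end of the path and a C1-C3 distance of 1.53 Å. At the saddle point the calculation finds a C1-C3 distance of 2.32 Å at the transition state and a C9-C5 distance of 1.74 Å. For the bond at the carbon with the three heteroatoms, the forecast of 2.05 Å for C9-C5 was 0.31 Å too long.

How far has each bond come? One convention is needed here: by bond order is meant the Wiberg bond order in the IAO basis, by charge the IAO charge, at B3LYP-D3(BJ)/def2-SVP. On that measure, C3-H4 has covered 63% of the way to its product bond order at the transition state, and O4-H4 has covered 70% of the way to its product bond order. For the carbon-carbon pair, C1-C3 has covered 69% of the way to its product bond order, and C9-C5 has covered 30% of the way to its product bond order. Along the path C9-C5 lags behind C1-C3. The two bonds that gain double-bond character show a bond order of 1.26 for C9-O4 at the transition state and a bond order of 1.28 for C5-C1. Over the whole set, the four forming and breaking bonds have made 58% of their change in bond order on average. As to where the saddle point lies on the path, the blind forecast that the transition state would be central holds: the saddle point is central.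

That leaves the height of the climb. Before any energy, note the convention: the level is ωB97M-V/def2-TZVP//B3LYP-D3(BJ)/def2-SVP in the gas phase and the energies are given in electronic energy, unless something else is named; a barrier is counted from the minimum at the reactant end of the path. The two ends of the path are separated by a reaction energy of 5.9 kcal/mol in electronic energy between the minima at the two ends of the path at ωB97M-V/def2-TZVP//B3LYP-D3(BJ)/def2-SVP in the gas phase. How high is the saddle point? With a second functional the calculation gives a 97.0 kcal/mol barrier in electronic energy above the minimum at the reactant end of the path at M06-2X/def2-TZVP//B3LYP-D3(BJ)/def2-SVP in the gas phase. Beside it stands a 95.9 kcal/mol barrier in electronic energy above the minimum at the reactant end of the path at ωB97M-V/def2-TZVP//B3LYP-D3(BJ)/def2-SVP in the gas phase. The blind forecast of 68.0 kcal/mol for the barrier in electronic energy above the minimum at the reactant end of the path at ωB97M-V/def2-TZVP//B3LYP-D3(BJ)/def2-SVP in the gas phase was 27.9 kcal/mol too low.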